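In `COC(=O)[C:1]1=[C:9](c2ccccc2)[CH2:8][S:5](=O)(=O)[CH2:3]1>>COC(=O)[C:1]([C:9](c1ccccc1)=[CH2:8])=[CH2:3].O=[S:5]=O` two bonds break, C8-S5 and C3-S5, and no pair of atoms that stands apart in the reactant becomes bonded; S5 departs with its two oxygen atoms as sulfur dioxide. The reactant is a cyclic sulfone whose ring holds five atoms, four carbons and one sulfur. Within that ring the sulfur S5 is flanked by two methylene carbons, C3 and C8. C3 is bonded to C1 and C8 to C9, and the ring's one carbon-carbon double bond joins C1 to C9. Each of these two double-bond carbons bears a substituent: C1 holds a methoxycarbonyl group, an ester whose carbonyl carbon is bonded directly to the ring, and C9 holds a phenyl group. The departure of S5 opens the ring and leaves an open-chain diene. In it C8-C9 rises to a double bond, C1-C3 rises to a double bond, and C9-C1 drops to a single bond. C3 and C8 are now the two methylene ends of a chain of four carbons. 32 reactions that we have computed ourselves make up a card (a summary in numbers, counted over reactions of one class) of this reaction's class: each is, as drawn, a cheletropic loss of sulfur dioxide from a 3-sulfolene to a diene; they all start from a 3,4-disubstituted 3-sulfolene with a methoxy, methoxycarbonyl, phenyl or trifluoromethyl group on a double-bond carbon of the ring; they have 14 to 20 non-hydrogen atoms in all. Among the card's reactions the group on the other double-bond carbon changes. Energies are electronic energies at ωB97M-V/def2-TZVP//B3LYP-D3(BJ)/def2-SVP in the gas phase; a barrier counts from the minimum at the reactant end of the path. On the card the middle eight tenths of the barriers run from 33.2 kcal/mol to 35.6 kcal/mol, around a median of 33.7 kcal/mol. The card checks itself: one member is left out and estimated by the median of the rest, and so each in turn; the mean miss is 1.3 kcal/mol, and 81% of the members are met within two kcal/mol. Estimated from the other members alone, this reaction's barrier is 33.7 kcal/mol. The calculation on this reaction itself puts the barrier at 33.5 kcal/mol. Held against the range that eight in ten of the card's barriers fill, this barrier lies inside it. The estimate is 0.2 kcal/mol too high; this miss is smaller than the card's mean error, 1.3 kcal/mol. For the two breaking bonds the card keeps two counts: one of the shorter and one of the longer in each reaction; at the saddle point, eight of ten of the card's reactions show the shorter breaking bond (C8-S5 here) at 2.09 Å to 2.30 Å; estimate 2.22 Å, calculation 2.27 Å; eight of ten of the card's reactions show the longer breaking bond (C3-S5 here) at 2.35 Å to 2.45 Å; estimate 2.41 Å, calculation 2.37 Å.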